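Bonds first, from the drawing: `CCOC(=O)c1[nH]c2c(c1C)[C:1](=[O:2])C[C@H](c1ccccc1)C2.[RuH:5]<-1<-2<-3<-4<-5<-6([O]CC[NH:4]1C)<-[cH]1[c]2([cH]6[c]3(C)[cH]5[c]41C)C>>CCOC(=O)c1[nH]c2c(c1C)[C@@H:1]([OH:2])C[C@H](c1ccccc1)C2.[Ru:5]1<-2<-3<-4<-5<-6(<-[cH]7[c]6([cH]2[c]5([cH]3[c]74C)C)C)[O]CC[N:4]1C`

As drawn, C1-H5 and O2-H4 form while Ru5-H5 and N4-H4 break. What happens here is the reduction of a carbonyl group by a ruthenium hydride and the amine bound beside it. An arrow marks a ligand atom that lends electrons to the metal, and arrows from neighbouring carbons stand together for one side-on hold. Both geometries and energies stem from OrbMol v2, which is a neural network potential. At the start Ru5 holds mesitylene and an amino alkoxide. Ru5 also holds H5, and N4 of the amine holds H4 and a methyl group. The other partner is a ketone: C1 bonds O2 and a pyrrole ring bearing an ester and a methyl group, and C1 belongs to a six-membered ring with a phenyl group on it. At the start and at the end the two drawn molecules lie together as one complex.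

The forecaster was given the drawing, the kind of step, the method and a note on the starting form, but no number. The forecaster judged the donor side electron-rich, with alkoxide, amine and mesitylene all feeding Ru5, and it reasoned that H5 would leave willingly. It also noted that N4-H4 could hydrogen-bond to O2 before the step, which it expected to lower the reference energy and add to the barrier. It judged C1 a weak electrophile, as the pyrrole nitrogen pushes electrons into the carbonyl and the ester only partly offsets this, and it reasoned that reduction would give up that conjugation. It expected a contact between the pyrrole ring and the mesitylene at the saddle point to offset some steric cost, and it predicted a concerted, asynchronous outer-sphere transfer with the hydride ahead of the proton. It judged the step uphill, even with the metal amide stabilised by alkoxide and amide donation and probably by a hydrogen bond from the new alcohol to N4. The forecaster reasoned that an uphill step would make the saddle point somewhat late for hydride transfer, with C1-H5 well formed but still long and Ru5-H5 only modestly stretched.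

Now the calculation. OrbMol v2 aims to copy ωB97M-V/def2-TZVPD; a small network taught at that level on similar steps corrected the electronic energies. Zero-point energy is not part of the electronic energies, while a hydrogen moves in this step. The scale is gas-phase electronic energy, from the starting minimum. The path crosses a saddle point 23.7 kcal/mol above the start. Just one starting arrangement and conformer of the partners was followed. The guess for the barrier, 12.0 kcal/mol, was 11.7 kcal/mol too low. Counted from the start, the final form is 12.7 kcal/mol higher, and that leaves a barrier that comes to 11.0 kcal/mol for the way back. The forecast of 7.0 kcal/mol for end minus start proved 5.7 kcal/mol too low.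

How far along is the transfer? The hydride still bridges metal and carbon at the transition state, nearer to carbon, while the proton is on the move. At the saddle point C1-H5 stands at 1.22 Å, and at the saddle point Ru5-H5 is 1.97 Å. The forecast of 1.50 Å for C1-H5 at the transition state ended up 0.28 Å too long. The guess of 1.77 Å for Ru5-H5 at the saddle point was 0.20 Å too short. N4-H4 measures 1.15 Å in the transition structure, and O2-H4 is 1.36 Å in the transition state. O2-C1 is 1.33 Å in the transition structure, and at the transition state Ru5-N4 comes to 2.11 Å. The angle Ru5-H5-C1 is 151° at the saddle, and the angle N4-H4-O2 is 172° at the transition state.

Three notes to keep beside these numbers. The aromatic ring on C1 faces the ring ligand of Ru5, and the opposite arrangement was not computed. No bond lengths are given for the start and the end, as too few were checked. A stop on the way, at an ion pair in which only the hydride has moved, is not ruled out by this method, and it would mean a second saddle point.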